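`O=C(C(F)(F)F)[N:9]1[CH:3]=[CH:5][CH2:4]1`

The reactant is a four-membered ring. Its atoms are N9, C3, C5 and C4. N9 is the ring nitrogen, and it bears the trifluoroacetyl group through the carbonyl carbon of that group. The three fluorine atoms sit on the carbon next to the carbonyl carbon. C3 stands next to N9 and carries one hydrogen; C3 and C5 share the double bond of the ring. C5 carries one hydrogen and sits between C3 and C4. C4 is the methylene carbon of the ring, bonded to C5 on one side and to N9 on the other. The trifluoroacetyl group is drawn alike on both sides of the arrow, on N9 each time.

The reaction as drawn is `O=C(C(F)(F)F)[N:9]1[CH:3]=[CH:5][CH2:4]1>>O=C(C(F)(F)F)/[N:9]=[CH:3]/[CH:5]=[CH2:4]`. The step drawn here, read from left to right, is a ring opening of N-acyl-2-azetines to N-acyl-1-azadienes. One bond breaks, N9-C4, and the drawn product is an open chain of N9, C3, C5 and C4 with the acyl group at its nitrogen end. In that chain, N9-C3 rises to a double bond, C5-C4 rises to a double bond, and C3-C5 drops to a single bond.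

Barriers are counted from the minimum at the reactant end of the path; unless something else is named they are given in electronic energy, in the gas phase, at B3LYP-D3(BJ)/def2-SVP. Bond orders are Wiberg bond orders in the IAO basis. Along the path the bonds change in one stage.

The bond to look at is N9-C4. It joins the ring nitrogen to the methylene carbon. 3% into the stretch of the path in which the bonds change, the electronic energy at B3LYP-D3(BJ)/def2-SVP in the gas phase stands at 11.8 kcal/mol above the minimum at the reactant end of the path; N9-C4 is 1.63 Å long (bond order 0.90).

How high is the barrier to the breaking of N9-C4? The calculation gives a 36.0 kcal/mol barrier in electronic energy above the minimum at the reactant end of the path at B3LYP-D3(BJ)/def2-SVP in the gas phase. Beside it stands a 37.6 kcal/mol barrier in electronic energy above the minimum at the reactant end of the path at ωB97M-V/def2-TZVP//B3LYP-D3(BJ)/def2-SVP in the gas phase.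

Where does the transition state of this step lie? The transition state comes at 57% of the stretch of the path in which the bonds change. How far has the bond change come at that transition state? Judged by how far the bond change has come at the transition state, 48% (under 40% early, over 60% late), the transition state is central; the per cent of the stretch says where it lies on the way, which is another measure.

The atoms to look at there are N9 and C4. 57% into the stretch of the path in which the bonds change, the electronic energy at B3LYP-D3(BJ)/def2-SVP in the gas phase stands at 36.0 kcal/mol above the minimum at the reactant end of the path; N9-C4 is 2.05 Å long (bond order 0.54). The point at 57% of that stretch is not the path's end: its energy stands 44.7 kcal/mol above the minimum at the product end of the path. For the step as a whole, the calculation finds a reaction energy of -8.7 kcal/mol in electronic energy between the minima at the two ends of the path at B3LYP-D3(BJ)/def2-SVP in the gas phase.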